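Two bonds have to be made in `Fc1ccc([N:8]=[N+:3]=[N-:1])cc1.c1cc(C[C:4]#[CH:6])co1>>Fc1ccc(-[n:8]2[n:3][n:1][c:4](Cc3ccoc3)[cH:6]2)cc1`: N8-C6 and N1-C4. None has to be broken. The left-hand reactant, `[N-:1]=[N+:3]=[N:8]c1ccc(F)cc1`, is an azide: a chain of three nitrogens, N8, N3 and N1, in which N8 is bonded to a benzene ring with a fluorine atom para to it, N3 bears the formal positive charge and N1 the formal negative charge. The right-hand reactant, `[CH:6]#[C:4]Cc1ccoc1`, is a terminal alkyne: C6 bears the hydrogen, and C4 is bonded to a methylene group that leads to a furan ring. The labels mark which ends meet: N8, which bears the aromatic ring, is joined to the hydrogen-bearing C6, and the terminal N1 is joined to C4, which bears the methylene group. The product, `Fc1ccc(-[n:8]2[cH:6][c:4](Cc3ccoc3)[n:1][n:3]2)cc1`, holds a new five-membered ring of three nitrogens and two carbons. In that ring the fluorophenyl group stands on N8 and the methylene group on C4, with C6 between them. C6-C4 is drawn as a triple bond on the left and stands in the ring on the right; N3-N1, drawn as a double bond on the left, stands in that ring as well.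

The step drawn here, read from left to right, is a 1,3-dipolar cycloaddition of an azide to an alkyne. By bond order is meant the Wiberg bond order in the IAO basis. Unless something else is named, an energy here is an electronic energy at B3LYP-D3(BJ)/def2-SVP in the gas phase and a barrier is counted from the complex of the two partners. Along the path the bonds change in one stage.

The atoms to look at are N8 with C6 and N1 with C4. 1% into the stretch of the path in which the bonds change, the electronic energy at B3LYP-D3(BJ)/def2-SVP in the gas phase stands at 15.4 kcal/mol above the complex of the two partners; N8-C6 is 2.47 Å long (bond order 0.07), N1-C4 is 2.53 Å long (0.07).

Where on the path does the transition state lie? The transition state lies at 30% of the stretch of the path in which the bonds change. How high is the barrier? The calculation gives a barrier that comes to 21.2 kcal/mol above the complex of the two partners, in electronic energy at B3LYP-D3(BJ)/def2-SVP in the gas phase. The same geometries give a barrier that comes to 25.1 kcal/mol above the complex of the two partners, in electronic energy at ωB97M-V/def2-TZVP//B3LYP-D3(BJ)/def2-SVP in the gas phase. Is the transition state early or late? Early or late is judged here by the bond orders: on average the two forming bonds have come 22% of their way at the transition state (early under 40%, late over 60%), which makes it early; the place on the way, in per cent of the stretch, is a second measure.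

Then the bonds to look at are again N8-C6 and N1-C4. 76% into the stretch of the path in which the bonds change, the electronic energy at B3LYP-D3(BJ)/def2-SVP in the gas phase stands at 14.0 kcal/mol below the complex of the two partners; N8-C6 is 1.76 Å long (bond order 0.88), N1-C4 is 1.58 Å long (1.00). At 76% of that stretch the path is not yet at its end: the energy there lies 51.7 kcal/mol above the minimum at the product end of the path. The step as a whole has a -65.7 kcal/mol reaction energy between the minima at the two ends of the path, in electronic energy at B3LYP-D3(BJ)/def2-SVP in the gas phase.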